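What barrier does the calculation give for the step `O=[C:9]1[CH:2]=[C:1](c2ccco2)[C@@H:5]1Cl>>O=[C:9]=[CH:2]/[C:1](c1ccco1)=[CH:5]\Cl`, and what is to be allowed for on a next step of its class?

The reactant is a four-membered carbon ring made up of C9, C2, C1 and C5. C9 carries the carbonyl oxygen, C2 carries one hydrogen, and C1 carries a furan ring, joined through the furan carbon next to the furan oxygen. C5 bears a chlorine atom and one hydrogen, and it is the one stereocentre drawn. As drawn, from left to right, this step is an electrocyclic ring opening of a cyclobutenone to a vinylketene.

C9-C5, the single bond between the carbonyl carbon and the chlorine-bearing carbon, breaks, and the four-membered ring is lost. C9-C2 rises to a double bond. C2-C1 drops to a single bond. C1-C5 rises to a double bond. In the open-chain product, C9 is the central carbon of a ketene unit, double-bonded to its oxygen and to C2. C5 is now an alkene carbon, drawn with its chlorine cis to C2.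

On geometries from B3LYP-D3(BJ)/def2-SVP throughout: electronic energies in the gas phase, with barriers from the minimum at the reactant end of the path. This step's barrier is 32.0 kcal/mol at B3LYP/def2-SVP and 31.4 kcal/mol at B3LYP-D3(BJ)/def2-SVP: it moves by -0.6 kcal/mol. Over 96 steps of the class, computed alike, that change has a median of -0.6 kcal/mol; its middle eight tenths run from -1.0 kcal/mol to -0.3 kcal/mol: this step lies inside that span. For a next step of this class computed alike, add the class's median to its barrier at B3LYP/def2-SVP and allow 0.4 kcal/mol either way for the barrier at B3LYP-D3(BJ)/def2-SVP: in the class itself that held for eight of ten or more of the steps. With nothing added this step's barriers at B3LYP/def2-SVP and at B3LYP-D3(BJ)/def2-SVP lie 0.6 kcal/mol apart; the class's median added gives a sum of 31.4 kcal/mol, 0.0 kcal/mol away: within the allowance. This step is one of the 96 steps counted.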